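`O=c1o[cH:7][cH:3][cH:2][cH:5]1.CC(C)/[CH:6]=[CH:4]/C>>CC(C)[C@@H:6]1[C@H:5]2C(=O)O[C@H:7]([CH:3]=[CH:2]2)[C@H:4]1C`

`O=c1o[cH:7][cH:3][cH:2][cH:5]1.COB(OC)/[CH:6]=[CH:4]/C>>COB(OC)[C@@H:6]1[C@H:5]2C(=O)O[C@H:7]([CH:3]=[CH:2]2)[C@H:4]1C`

Each of the two reactions drawn here, read from left to right, is a Diels-Alder reaction of a 2-pyrone with an alkene.

The single change between the two structures is the group on C6 of the alkene: an isopropyl group in the isopropyl member, and a dimethoxyboryl group, bonded to C6 through boron, in the dimethoxyboryl member. The other reacting partner is the same pyrone in both members, a six-membered unsaturated lactone whose ring runs from the carbonyl carbon through the ring oxygen to C7, C3, C2 and C5, and back to the carbonyl carbon. Its diene is the four-carbon chain C7, C3, C2, C5, drawn with double bonds at C3-C7 and C5-C2 and a single bond at C2-C3. C7 is bonded to the ring oxygen, and C5 to the carbonyl carbon. In each alkene, C6 and C4 are joined by a double bond, and C4 carries a methyl group. In both reactions two bonds form, C5-C6 and C7-C4, and no bond is drawn as breaking. C3-C7 and C5-C2 each drop to a single bond, C6-C4 drops to a single bond, and C2-C3 rises to a double bond. The varied group sits directly on C6, an atom that gains a bond. Each product is a bicyclic lactone containing a six-membered carbocycle with one double bond. In it, the ester unit bridges C5 and C7.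

Electronic energy and the gas phase apply to every barrier here; the geometries come from B3LYP-D3(BJ)/def2-SVP for both levels; a gap is called only where it is larger than 1.0 kcal/mol; for either member a barrier is the height above the separated molecules.

At B3LYP-D3(BJ)/def2-SVP the calculation gives 18.3 kcal/mol for the isopropyl member and 12.7 kcal/mol for the dimethoxyboryl member; between the two lies a gap of 5.6 kcal/mol, the dimethoxyboryl member being the lower.

At ωB97M-V/def2-TZVP the barrier is 22.3 kcal/mol for the isopropyl member and 17.1 kcal/mol for the dimethoxyboryl member; between the two lies a gap of 5.2 kcal/mol, the dimethoxyboryl member being the lower.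

Between B3LYP-D3(BJ)/def2-SVP and ωB97M-V/def2-TZVP the two barriers move by +4.0 kcal/mol (the isopropyl member) and +4.4 kcal/mol (the dimethoxyboryl member); taken as the dimethoxyboryl member's barrier less the isopropyl member's, the gap is -5.6 kcal/mol at B3LYP-D3(BJ)/def2-SVP and -5.2 kcal/mol at ωB97M-V/def2-TZVP, a move of 0.4 kcal/mol.

Taking the counted pairs of the class together, 183 pairs of 132 reactions, 4.4 kcal/mol is the median size of a barrier's move and 0.5 kcal/mol that of a gap's; eight of ten gaps move by 1.1 kcal/mol or less; counted over the 132 pairs whose gap is called at B3LYP-D3(BJ)/def2-SVP: the same order at ωB97M-V/def2-TZVP in 118, the other order in 1, too close to call in 13; this pair is among those counted.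

If a further pair of this class is in question, what the gap is at B3LYP-D3(BJ)/def2-SVP serves as the estimate at ωB97M-V/def2-TZVP, and eight of ten stay within 1.1 kcal/mol of that; a single barrier is another matter: its median move, 4.4 kcal/mol, is at least twice the gap's, 0.5 kcal/mol; what is counted is what the change of level does to a pair's gap, not the error of either level.

The gap of this pair moves by 0.4 kcal/mol, which lies within the 1.1 kcal/mol that covers eight cases of ten; the dimethoxyboryl member has the lower barrier at B3LYP-D3(BJ)/def2-SVP and at ωB97M-V/def2-TZVP alike: the order holds.

How often such an estimate holds was counted on some computed cases of the class; for further cases it may hold less often.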